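One look: `[H]/N=[N:3]/[CH2:7][NH:8][NH2:4]>>[NH:8]=[CH2:7].[H]/N=[N:3]/[NH2:4]`. The forecaster thought of a four-center rearrangement at once.

I read the drawing before I go on. The left side is one open chain. N3 sits in a nitrogen-nitrogen double bond and carries C7. C7 is a methylene carbon. It carries N8, and N8 carries the terminal amino nitrogen N4. The right side is two molecules: `[CH2:7]=[NH:8]` and `[H]/N=[N:3]/[NH2:4]`. I count the changes. N4-N3 forms. C7-N3 breaks. N8-N4 breaks. C7-N8 rises to a double bond. The atoms N3, C7, N8 and N4 are the reacting set, and they close a ring of four atoms.

Now the forecaster's reasoning, one guess at a time. It reasoned that N4 would swing from N8 onto N3 in one motion. The forecaster pictured a cyclic transition structure with two sigma bonds stretching at once. The forecaster judged the reactant an ordinary closed-shell molecule with no weak bond to start from, but it was mistaken about the bonds, as the nitrogen-nitrogen single bond N8-N4 is a fairly weak one. It reasoned that both points should push the barrier up. The forecaster thought that nitrogen lone pairs could stand in for pi electrons in the cycle, and it expected them to ease the barrier somewhat.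

Next, the position of the saddle point. The forecaster reasoned that the energy change should be roughly balanced. It counted two sigma bonds lost against one sigma bond and one strong carbon-nitrogen pi bond gained. The transition state should then sit near the middle of the path.

Then the lengths. The forecaster thought C7-N3 the stronger bond, probably wrongly, as such an alkyl-diazene bond tends to be weaker still than a hydrazine's nitrogen-nitrogen bond, and it expected the cleavage of C7-N3 to be the most advanced in electron terms. N8-N4 was thought to be weaker, on that same premise, and shorter, and it should stretch less than C7-N3.

I turn to the calculation and take the bonds one at a time. How far does C7-N3 stretch? The optimised structures take me from C7-N3 measuring 1.47 Å at the reactant end of the path to C7-N3 measuring 1.63 Å at the transition state. The forecast of 1.98 Å for C7-N3 was 0.35 Å too long.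

I move to the other breaking bond. It runs from N8-N4 measuring 1.41 Å at the reactant end of the path to N8-N4 measuring 1.68 Å at the transition state. The forecast of 1.80 Å for N8-N4 was 0.12 Å too long, which counts as a hit. But the guess that N8-N4 would stretch less than C7-N3 does not hold.

The new bond stands at N4-N3 measuring 1.45 Å, against N4-N3 measuring 1.32 Å at the product end of the path.

Lengths are one view. Bonding is the other, and I want it now. By bond order is meant the Wiberg bond order in the IAO basis, by charge the IAO charge, at B3LYP-D3(BJ)/def2-SVP. The saddle point has an N4-N3 bond order of 0.96 at the transition state, a C7-N3 bond order of 0.78 and an N8-N4 bond order of 0.72. The bond order of C7-N3 at the transition state, 0.78, is larger than that of N8-N4, 0.72. The remaining change sits on C7-N8, with a C7-N8 bond order of 1.08 at the transition state.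

How far has each bond come? N4-N3 has made 75% of its change in bond order. C7-N3 has made 20% of its change in bond order. N8-N4 has made 32% of its change in bond order. The guess that the cleavage of C7-N3 would be the most advanced in electron terms does not hold. On average the three forming and breaking bonds stand at 42% of their change in bond order. The blind forecast that the transition state would be central holds: the saddle point is central.

What about the sequence along the path? The path runs in one stage. Along the path N4-N3 changes before N8-N4. Along the path C7-N3 lags behind N4-N3.

I look at the motion across the saddle point. The computed structure has a single imaginary frequency of 646i cm-1. N8-N4 makes up 85% of the stretching of the three forming and breaking bonds in the imaginary mode. C7-N3 makes up 10% of the stretching of the three forming and breaking bonds in the imaginary mode. N4-N3 makes up 5% of the stretching of the three forming and breaking bonds in the imaginary mode.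

Charges come next, each atom beside itself. I set N4 with a charge of -0.45 e at the reactant end of the path beside N4 with a charge of -0.13 e at the transition state. For the atom that receives it, I set N3 with a charge of -0.15 e at the reactant end of the path beside N3 with a charge of -0.08 e at the transition state.

One question remains: how high is the climb? Energies are given in electronic energy at ωB97M-V/def2-TZVP//B3LYP-D3(BJ)/def2-SVP in the gas phase, unless something else is named, and a barrier is counted from the minimum at the reactant end of the path. The calculation assigns the step as a whole a reaction energy of -3.8 kcal/mol in electronic energy between the minima at the two ends of the path at ωB97M-V/def2-TZVP//B3LYP-D3(BJ)/def2-SVP in the gas phase. For the climb, the computed value is a 92.0 kcal/mol barrier in electronic energy above the minimum at the reactant end of the path at ωB97M-V/def2-TZVP//B3LYP-D3(BJ)/def2-SVP in the gas phase. The blind forecast of 38.0 kcal/mol for the barrier in electronic energy above the minimum at the reactant end of the path at ωB97M-V/def2-TZVP//B3LYP-D3(BJ)/def2-SVP in the gas phase was 54.0 kcal/mol too low.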